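The bonds to be made and broken carry their labels in `C=[C:3](C)[C:9](N)(N)/[CH:8]=[CH:7]\[CH3:2]>>N[C:9](N)=[CH:8][CH:7]=[CH2:2].C=[CH:3]C`. Steps of two public data sets, computed anew, with the same pattern of forming, breaking and order-changing bonds between the same elements make up its class. One bond forms, C3-H2, and two break, C2-H2 and C9-C3. The reactant `C=[C:3](C)[C:9](N)(N)/[CH:8]=[CH:7]\[CH3:2]` is a single open-chain molecule. Its branch point is C9, a carbon with no hydrogen that bears two amino groups and two carbon neighbours, C3 and C8. C3 is an alkene carbon: it carries a methylene end through a double bond and a methyl group, and its remaining bond runs to C9. C3 has no hydrogen in the reactant. C8 and C7 are joined by a double bond and each bears one hydrogen, and C9 and C2 stand cis across that double bond as drawn. C2 is a methyl carbon attached to C7, and H2 is one of its three hydrogens. H2 passes from C2 to C3, two carbons with no bond between them in the reactant; three atoms lie between them along the chain, namely C7, C8 and C9. At the saddle point the reacting atoms C3, H2, C2, C7, C8 and C9 form a ring of six atoms. The nitrogens and the methyl group on C3 take no part in any bond change. Loss of C9-C3 divides the one molecule into two, and C8-C7 drops to a single bond. The fragment `[CH2:2]=[CH:7][CH:8]=[C:9](N)N` is a diene: C2-C7 rises to a double bond, C9-C8 rises to a double bond, C2 is now a methylene end, and C9 keeps both amino groups. The fragment `C=[CH:3]C` is propene, with the former H2 on C3 where C9 stood. Electronic energies in the gas phase, barriers from the minimum at the reactant end of the path; both levels on geometries from B3LYP-D3(BJ)/def2-SVP. This step's barrier reads 59.1 kcal/mol at M06-2X/def2-TZVP and 60.6 kcal/mol at ωB97M-V/def2-TZVP, a move by +1.5 kcal/mol. Eight of ten of the 30 steps of its class computed alike show a move between +0.4 kcal/mol and +1.8 kcal/mol, with a median of +1.0 kcal/mol: this step lies inside that span. What to allow for on a next step of this class computed alike: 0.8 kcal/mol around the barrier at M06-2X/def2-TZVP with the class's median added, as in eight of ten or more of these steps. For this step the sum is 60.1 kcal/mol and the barrier at ωB97M-V/def2-TZVP 60.6 kcal/mol: 0.5 kcal/mol apart, within the allowance; taken as it is, the barrier at M06-2X/def2-TZVP misses that at ωB97M-V/def2-TZVP by 1.5 kcal/mol; this step is itself among the 30 steps counted.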